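Which bonds have to be made and broken in `CC[O:1][CH2:9][CH:7]1C[CH2:6]1>>CC[O:1][CH:7]1C[CH2:6][CH2:9]1`, and what barrier does the calculation give for this step? This step is classed by the bonds that change in it: a carbon-carbon bond forms, a carbon-oxygen bond forms, a carbon-carbon bond breaks and a carbon-oxygen bond breaks; the other members are steps that start from one molecule, taken from two public data sets and computed anew, that share this pattern. Membership goes by the changing bonds and by which of them share an atom, not by what else the molecule bears; the largest member has 10 non-hydrogen atoms.

C9-C6 and O1-C7 form, and C7-C6 and O1-C9 break. The reactant `CC[O:1][CH2:9][CH:7]1C[CH2:6]1` is an ether. O1 bears an ethyl group on one side and the methylene carbon C9 on the other. C9 bears two hydrogens and is joined to C7. C7 bears one hydrogen and belongs to a cyclopropane ring, together with the methylene carbon C6 and one unlabelled methylene carbon. C6 bears two hydrogens and is bonded to C7 and to that unlabelled carbon. The reacting atoms O1, C9, C7 and C6 stand in the reactant as an open chain, with C9 in the link from O1 to C7 and C7 in the link from C9 to C6. At the saddle point the reacting atoms form a ring of four atoms. The product `CC[O:1][CH:7]1C[CH2:6][CH2:9]1` is ethyl cyclobutyl ether. New in it is a cyclobutane ring made up of C7, C6, C9 and the unlabelled carbon. C7 now bears the ethoxy oxygen O1 and one hydrogen, and C9 and C6 are adjacent methylene carbons of the ring.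

The geometries come from B3LYP-D3(BJ)/def2-SVP; the barriers, electronic energies in the gas phase, count from the minimum at the reactant end of the path. This step's barrier reads 88.8 kcal/mol at B3LYP/def2-SVP and 88.9 kcal/mol at B3LYP-D3(BJ)/def2-SVP, a move by +0.1 kcal/mol. Over 95 steps of the class, computed alike, that change has a median of -0.6 kcal/mol; its middle eight tenths run from -1.2 kcal/mol to 0.0 kcal/mol: this step lies over the upper end of that span. For a next step computed alike expect the barrier at B3LYP-D3(BJ)/def2-SVP within 0.6 kcal/mol of its barrier at B3LYP/def2-SVP plus the class's median: in the class itself that held for eight of ten or more of the steps. This step's own barriers, 88.8 kcal/mol at B3LYP/def2-SVP and 88.9 kcal/mol at B3LYP-D3(BJ)/def2-SVP, differ by 0.1 kcal/mol; once the median is added the distance is 0.7 kcal/mol (the sum: 88.2 kcal/mol): outside the allowance; on this step the median added makes the miss larger, not smaller. This step belongs to the 95 steps counted.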